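`C[C:9]#[N+:3][CH-:1][C:5](C(F)(F)F)=[CH2:2]>>C[C:9]1=[N:3][CH:1]=[C:5](C(F)(F)F)[CH2:2]1`

`C[C:9]#[N+:3][CH-:1][C:5](F)=[CH2:2]>>C[C:9]1=[N:3][CH:1]=[C:5](F)[CH2:2]1`

Read from left to right, both reactions drawn here are of one class: each is a 1,5-electrocyclisation of a C-vinyl nitrile ylide.

What stays the same in the trifluoromethyl member and the fluoro member: the reacting chain. Each reactant is a nitrile ylide with a methyl group on C9. C9 is triply bonded to N3, which bears the formal positive charge. N3 is joined to C1, a carbon with one hydrogen and the formal negative charge. C1 is joined to C5, and C5 is double-bonded to C2, the methylene end of the vinyl unit. The chain runs C9, N3, C1, C5, C2, and its two ends meet. One bond forms, C9-C2, and it closes the ring. No bond breaks as drawn. In the same step C5-C2 drops to a single bond, C1-C5 rises to a double bond, and C9-N3 goes from triple to double as drawn. The one group that is changed sits on C5: a trifluoromethyl group in the trifluoromethyl member, a fluorine atom in the fluoro member. C5 is not an end of the new bond; it stands next to C2, which is. Each product is a neutral five-membered ring with one nitrogen. In it C9 carries the methyl group and a double bond to N3, C1 has a double bond to C5, and C2 is a methylene between C5 and C9.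

The two barriers have one kind of zero: the reactant at its lowest located minimum; both kinds of energy are asked on one set of geometries, optimised at B3LYP-D3(BJ)/def2-SVP, with the harmonic frequencies from there; every barrier below is computed at B3LYP-D3(BJ)/def2-SVP in the gas phase; which barrier is the lower is said only for gaps over 1.0 kcal/mol; the zero-point-corrected energy is the electronic energy plus the zero-point energy of the harmonic vibrations. In electronic energy the barrier is 13.6 kcal/mol for the trifluoromethyl member and 15.2 kcal/mol for the fluoro member, a gap of 1.6 kcal/mol with the trifluoromethyl member as the lower. In the zero-point-corrected energy the calculation gives 13.2 kcal/mol for the trifluoromethyl member and 14.9 kcal/mol for the fluoro member: the trifluoromethyl member has the lower one, by 1.7 kcal/mol. With the change of the kind of energy the trifluoromethyl member's barrier moves by -0.4 kcal/mol and the fluoro member's by -0.3 kcal/mol; the gap, the fluoro member's barrier less the trifluoromethyl member's, goes from +1.6 kcal/mol to +1.7 kcal/mol: a move of 0.1 kcal/mol. For the 112 pairs counted in this class, which 98 reactions make up, the sizes of the moves have these medians: 0.4 kcal/mol for a barrier, 0.1 kcal/mol for a gap; for eight of ten gaps the move is 0.3 kcal/mol or less; 57 of the pairs have a gap that is called in electronic energy: in the zero-point-corrected energy the order is kept in 54 of these, turned round in none and too close to call in 3; this pair is among those counted. Should a further pair of this class come up, take the gap in electronic energy as the estimate of the gap in the zero-point-corrected energy, usually to within 0.3 kcal/mol; against a gap's 0.1 kcal/mol, a barrier's own median move is 0.4 kcal/mol: twice as much or more; what is counted is how the change of the kind of energy carries through a pair, not the error of the harmonic treatment. Worked on this pair: a move of 0.1 kcal/mol, within the 0.3 kcal/mol that eight of ten keep; and the order stands: the lower barrier is the trifluoromethyl member's in electronic energy and in the zero-point-corrected energy.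

How often such an estimate holds was counted on some computed cases of the class; for further cases it may hold less often.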